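`O=S(=O)(c1ccccc1)[N:3]=[N+:8]=[N-:4].C[C:2]([N+](=O)[O-])=[CH2:1]`

Could you walk me through how this azide and this alkene end up as one ring?

Two bonds have to be made, N3-C1 and N4-C2, and you can read them straight off the reaction as drawn: `O=S(=O)(c1ccccc1)[N:3]=[N+:8]=[N-:4].C[C:2]([N+](=O)[O-])=[CH2:1]>>C[C@:2]1([N+](=O)[O-])[N:4]=[N:8][N:3](S(=O)(=O)c2ccccc2)[CH2:1]1`. Let us take the atoms one at a time. On the left stands the azide, a chain of three nitrogens: N3 carries the sulfonyl group with its phenyl ring, N8 sits in the middle, and N4 is the free end of the chain. Beside it stands the alkene, where C1 is a methylene end and C2 carries a methyl group and a nitro group.

Now match the ends. N3 joins C1, N4 joins C2, and the chain and the two alkene carbons close up. The product, `C[C@@:2]1([N+](=O)[O-])[CH2:1][N:3](S(=O)(=O)c2ccccc2)[N:8]=[N:4]1`, has a five-membered ring. In the drawing, N3-N8 drops to a single bond, and C1-C2 drops to a single bond as well. The product has a double bond between N4 and N8. C2 still carries its methyl group and its nitro group, and N3 still carries the sulfonyl group.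

The step drawn here, read from left to right, is a 1,3-dipolar cycloaddition of an azide to an alkene.

With the structures in hand, we can go along the path from the reactant end towards the product end, and for that we need two conventions. Unless something else is named, an energy here is an electronic energy at B3LYP-D3(BJ)/def2-SVP in the gas phase, and a barrier is counted from the complex of the two partners. By bond order is meant the Wiberg bond order in the IAO basis. The path has a single stage.

Where along that path does the transition state lie? The transition state comes at 44% of the stretch of the path in which the bonds change. How high does it stand? The calculation finds a barrier of 19.0 kcal/mol in electronic energy above the complex of the two partners at B3LYP-D3(BJ)/def2-SVP in the gas phase. Beside it stands a barrier of 23.2 kcal/mol in electronic energy above the complex of the two partners at ωB97M-V/def2-TZVP//B3LYP-D3(BJ)/def2-SVP in the gas phase. And how far have the two forming bonds changed at that point? The two forming bonds have made 36% of their change in bond order at the transition state, on average: by that measure (under 40% early, over 60% late) it is early; where it lies on the way, in per cent of the stretch, is another measure.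

For the distances at the transition state, look at the pairs N3 with C1 and N4 with C2. 44% into the stretch of the path in which the bonds change, the electronic energy at B3LYP-D3(BJ)/def2-SVP in the gas phase stands at 19.0 kcal/mol above the complex of the two partners; N3-C1 is 2.04 Å long (bond order 0.39), N4-C2 is 2.22 Å long (0.30).

Stay with N3-C1 and N4-C2 for one more look. 99% into that stretch the energy stands at -11.4 kcal/mol; N3-C1 is 1.52 Å long (bond order 0.93), N4-C2 is 1.60 Å long (0.89).

The point at 99% of that stretch is not the path's end: its energy stands 5.9 kcal/mol above the minimum at the product end of the path. The calculation gives a reaction energy of -17.3 kcal/mol in electronic energy between the minima at the two ends of the path at B3LYP-D3(BJ)/def2-SVP in the gas phase.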